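`[RhH:3]<-1(<-[CH2:5]=[CH:2]1CN(C/C=C/c1ccccc1)Cc1c2c(cccc2)ccc1)(<-[C-]#[O+])(<-[C-]#[O+])<-[P:4](C)(C)C`

Next to the metal we write the hydride H3 and the side-on alkene C2-C5, and from C2 a methylene runs to an amine nitrogen that holds a cinnamyl group and a naphthylmethyl group. `[RhH:3]<-1(<-[CH2:5]=[CH:2]1CN(C/C=C/c1ccccc1)Cc1c2c(cccc2)ccc1)(<-[C-]#[O+])(<-[C-]#[O+])<-[P:4](C)(C)C>>[Rh:3](<-[C-]#[O+])(<-[P:4](C)(C)C)(<-[C-]#[O+])[C@H:2]([CH3:5])CN(C/C=C/c1ccccc1)Cc1cccc2ccccc12` The step is an insertion of an alkene into a rhodium-hydrogen bond that gives the branched alkyl. The ligands on Rh3 at the start include trimethylphosphine and two carbon monoxide ligands. A neural network potential named OrbMol v2 provided the geometries and energies. By the drawing, C5-H3 forms, and Rh3-H3 and Rh3-C5 break. At the start the alkene lies across the line from Rh3 to H3, so its turn is part of the climb.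

The forecaster, given a note on the starting form, the drawing and the kind of step and no number, began with a crowded hydride whose alkene lay out of line with the Rh3-H3 bond, and it counted that reorganisation as part of the barrier, on top of the migration itself. Hydride migration on rhodium was easy in its view, the round hydrogen orbital holding metal and carbon at once. It then raised the barrier a little against the linear route, for the branched route put the metal on C2 and pressed the aminomethyl arm against the phosphine and the carbonyls. The product it pictured as a nearly square-planar alkyl, perhaps with a weak agostic contact from the new methyl group. Relief of crowding helped, it reasoned, but a secondary alkyl was a weak partner for the metal and the metal lost a site, and it settled on a mild downhill step. The saddle point it placed early to central and hydride-like, with Rh3-H3 stretched only a little, the hydrogen staying firmly held by the metal, and C5-H3 still long.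

Now we turn to the calculation. One arrangement of the ligands was computed. OrbMol v2 aims to copy ωB97M-V/def2-TZVPD, and a small network trained at that level on like steps corrected the electronic energies. We put the energies on the board next. The zero is the starting minimum, in gas-phase electronic energy. The computation finds a climb of 14.3 kcal/mol to the saddle point. The path began from a single initial conformer. The forecast of 12.0 kcal/mol for the barrier came out 2.3 kcal/mol too low. The second minimum sits 4.1 kcal/mol below the first, and we read off a return barrier of 18.4 kcal/mol. The forecast of -5.0 kcal/mol for the end minus the start ended up 0.9 kcal/mol too low.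

We sketch the atoms that move, Rh3, C2, C5 and H3, as one loop. At the transition state C5-H3 is 1.60 Å, in the product form 1.09 Å. The guess for C5-H3 at the saddle point, 1.75 Å, came out 0.15 Å too long. Rh3-H3 moves from 1.56 Å in the reactant form to 1.63 Å in the transition structure. For Rh3-H3 at the transition state the guess, 1.63 Å, equals what was computed. At the saddle point Rh3-C5 reads 2.28 Å. Rh3-C2 reads 2.19 Å at the transition state. In the reactant form C2-C5 is 1.39 Å, at the transition state 1.42 Å, in the product form 1.53 Å. At the transition state the angle C2-Rh3-H3 comes to 79°, and the angle Rh3-H3-C5 measures 90° in the transition structure. In the reactant form Rh3-P4 is 2.35 Å, at the saddle point 2.29 Å. Zero-point energy is left out of the electronic energies, and a hydrogen moves in this step. This is a single step of the cycle, from a complex treated as formed.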